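`C/[CH:3]=[CH:5]/OC(F)(F)F.Clc1ccc([C:9](=[O:4])[O:10][OH:7])cc1>>C[C@H:3]1[C@H:5](OC(F)(F)F)[O:7]1.Clc1ccc([C:9]([OH:4])=[O:10])cc1`

`C/[CH:3]=[CH:5]/OC(F)(F)F.CC(C)[C:9](=[O:4])[O:10][OH:7]>>C[C@@H:3]1[C@@H:5](OC(F)(F)F)[O:7]1.CC(C)[C:9]([OH:4])=[O:10]`

The pair shown is made of two reactions of a single class: from left to right as drawn, an epoxidation of an alkene by a peracid (the Prilezhaev reaction) each time.

The 4-chlorophenyl member and the isopropyl member have the same alkene on the left, with a methyl group on C3 and a trifluoromethoxy group on C5. Beside it in each stands a peracid in which C9 is double-bonded to O4 and single-bonded to O10, and O10 is bonded to O7, which carries H7. On the right of each stand two separate molecules: an epoxide, a three-membered ring of C3, C5 and O7, and a carboxylic acid in which O4 carries the former H7. The right-hand side has three bonds that the left-hand side lacks: C3-O7, C5-O7 and H7-O4. Two bonds are gone: O7-H7 and O7-O10. C3-C5 drops to a single bond, C9-O4 drops to a single bond, and O10-C9 rises to a double bond.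

The one group that differs stands on C9. In the 4-chlorophenyl member it is a benzene ring with chlorine opposite the point of attachment; in the isopropyl member it is a carbon bearing two methyl groups. On the left the group sits directly on C9, an atom whose bonds to O4 and O10 change, and three bonds from O7. On the right it sits on C9 of the acid, the molecule that holds none of C3, C5 and O7.

Neither the kind of energy nor the medium changes: each number is an electronic reaction energy in the gas phase; two reaction energies within 1.0 kcal/mol of each other are too close to call; otherwise the more negative one is named as the lower; the structures of reactants and products were optimised once, at B3LYP-D3(BJ)/def2-SVP, and both levels use them; one definition serves both members: right-hand side less left-hand side, taken between the separate, relaxed molecules of the two sides.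

The 4-chlorophenyl member's reaction energy at B3LYP-D3(BJ)/def2-SVP amounts to -52.6 kcal/mol, the isopropyl member's to -51.5 kcal/mol, so that the 4-chlorophenyl member lies 1.1 kcal/mol lower.

At B3LYP-D3(BJ)/def2-TZVP the reaction energy of the 4-chlorophenyl member is -49.8 kcal/mol and that of the isopropyl member -48.4 kcal/mol, so that the 4-chlorophenyl member lies 1.4 kcal/mol lower.

The isopropyl member's reaction energy less the 4-chlorophenyl member's equals the energy of an exchange on paper, in which the isopropyl member's reaction runs forwards and the 4-chlorophenyl member's backwards.

On going from B3LYP-D3(BJ)/def2-SVP to B3LYP-D3(BJ)/def2-TZVP the reaction energy of the 4-chlorophenyl member shifts by +2.8 kcal/mol, the one of the isopropyl member by +3.1 kcal/mol; with its sign, the difference is +1.1 kcal/mol before and +1.4 kcal/mol after the change, 0.3 kcal/mol apart.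

For 570 pairs from 412 reactions of the class, by size, reaction energies shift by 2.9 kcal/mol in the median and differences change by 0.2 kcal/mol; eight in ten differences change by no more than 0.5 kcal/mol; 314 pairs can be ranked at B3LYP-D3(BJ)/def2-SVP, and at B3LYP-D3(BJ)/def2-TZVP the ranking is unchanged in 302, reversed in none and lost, as too close, in 12; this pair was itself counted.

For one more pair from the class, take the difference as it stands at B3LYP-D3(BJ)/def2-SVP and use that value at B3LYP-D3(BJ)/def2-TZVP: eight pairs out of ten stay within 0.5 kcal/mol; the lower member stays the lower in 302 of 314 pairs that can be ranked; the 0.2 kcal/mol of a difference compares with 2.9 kcal/mol for a reaction energy on its own: at least double; agreement between the two settings is counted; the accuracy of either level is a separate matter.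

Held against that rule, this pair's difference changes by 0.3 kcal/mol, within the rule's 0.5 kcal/mol; at B3LYP-D3(BJ)/def2-SVP as at B3LYP-D3(BJ)/def2-TZVP, the lower reaction energy belongs to the 4-chlorophenyl member.

How often such an estimate holds was counted on some computed cases of the class; for further cases it may hold less often.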